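`C=CC[N:1]=[N+:5]=[N-:9].CC(=O)c1ccc([C:7]#[CH:4])cc1`

One position varies in this series: the group on N1. Five groups are tried there, allyl, methoxymethyl, cyanomethyl, ethyl and methyl, and the rest of the reaction stays as drawn. What has to be known before any number is worth reading? The reaction itself, to begin with. Drawn for the allyl member, it runs `C=CC[N:1]=[N+:5]=[N-:9].CC(=O)c1ccc([C:7]#[CH:4])cc1>>C=CC[n:1]1[n:5][n:9][cH:4][c:7]1-c1ccc(C(C)=O)cc1`.

The partner is the same every time, `[CH:4]#[C:7]c1ccc(C(C)=O)cc1`: C7 carries the benzene ring with its ketone group, and C4 carries the hydrogen at the end of the triple bond. The other molecule has a chain of three nitrogens, N1, N5 and N9, with the varied group on N1. Two bonds form, N1-C7 and N9-C4, and the product holds a ring of five atoms: N1, N5, N9, C4 and C7. At the transition state of the allyl, methoxymethyl, ethyl and methyl members, the reacting atoms form a ring of five atoms.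

What, then, differs? Beside the allyl starting molecule stand `COC[N:1]=[N+:5]=[N-:9]`, `N#CC[N:1]=[N+:5]=[N-:9]`, `CC[N:1]=[N+:5]=[N-:9]` and `C[N:1]=[N+:5]=[N-:9]`. In each of them the varied group is joined to the reacting atoms through one carbon, the one bonded to N1. In the methyl member that carbon is the whole group. In the other four it is a methylene, and the difference lies in what hangs from it: a methyl end in ethyl, a carbon-carbon double bond in allyl, an oxygen with its methyl in methoxymethyl, a cyano group in cyanomethyl. The drawings sort the members into three sets: methyl and ethyl, with saturated carbon alone; allyl, with its double bond; methoxymethyl and cyanomethyl, with oxygen or nitrogen in the group.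

Does a change outside the five reacting atoms reach the barrier at all? That needs energies, and energies need a convention: unless the sentence names something else, read every energy as electronic energy at ωB97M-V/def2-TZVP on geometries from B3LYP-D3(BJ)/def2-SVP in the gas phase and every barrier as measured from the separated molecules. Take the allyl and methoxymethyl groups side by side: the barrier in electronic energy above the separated molecules at ωB97M-V/def2-TZVP//B3LYP-D3(BJ)/def2-SVP in the gas phase for the allyl member, 18.4 kcal/mol, and that for the methoxymethyl member, 17.6 kcal/mol, are about the same. The next pair is cyanomethyl and ethyl: the barrier in electronic energy above the separated molecules at ωB97M-V/def2-TZVP//B3LYP-D3(BJ)/def2-SVP in the gas phase for the cyanomethyl member, 17.2 kcal/mol, and that for the ethyl member, 18.0 kcal/mol, are about the same. One group remains, and its climb comes out as a barrier of 18.7 kcal/mol in electronic energy above the separated molecules at ωB97M-V/def2-TZVP//B3LYP-D3(BJ)/def2-SVP in the gas phase for the methyl member. How wide is the whole spread? It amounts to a range of 1.5 kcal/mol between the lowest and the highest value of the barrier in electronic energy above the separated molecules at ωB97M-V/def2-TZVP//B3LYP-D3(BJ)/def2-SVP in the gas phase in the series.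

Is the barrier the one thing that moves? Best to test one quantity at a time. Does the reaction energy change from member to member along with the barrier? In rising order of the reaction energy in electronic energy between the separate, relaxed molecules of the two sides at ωB97M-V/def2-TZVP//B3LYP-D3(BJ)/def2-SVP in the gas phase: the allyl member, -74.9 kcal/mol, and the methoxymethyl member, -74.7 kcal/mol, and the ethyl member, -74.4 kcal/mol, and the methyl member, -74.4 kcal/mol, about the same; the cyanomethyl member, -73.2 kcal/mol.

The next questions concern the saddle point itself: how far have the two new bonds come there, and does either stand in front? The terms need fixing here: by bond order is meant the Wiberg bond order in the IAO basis, by charge the IAO charge, at B3LYP-D3(BJ)/def2-SVP. As for the position on the path, the transition state is early in all five members. Take the methyl group as the simplest case. N1-C7 has made 20% of its change in bond order at the transition state of the methyl member, and N9-C4 has made 24% of its change in bond order. Put as a verdict, at the transition state of the methyl member, N9-C4 and N1-C7 are about equally far along. The ethyl and allyl groups need their own check. At the transition state of the ethyl member, N9-C4 and N1-C7 are about equally far along, and N9-C4 and N1-C7 are about equally far along at the transition state of the allyl member. Now the two groups with oxygen or nitrogen in them. N1-C7 has made 20% of its change in bond order at the transition state of the methoxymethyl member, and N9-C4 has made 25% of its change in bond order. N1-C7 has made 19% of its change in bond order at the transition state of the cyanomethyl member, and N9-C4 has made 25% of its change in bond order.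

Bond orders are one measure; what does a distance say? The optimised structures place N9-C4 at 2.11 Å and N9-C4 at 2.11 Å at the transition state of the methoxymethyl member. The remaining three have N9-C4 at 2.12 Å at the transition state of the ethyl member, N9-C4 at 2.12 Å at the transition state of the methyl member and N9-C4 at 2.13 Å at the transition state of the allyl member.

A charge remains to be read: N9, the end nitrogen of the chain, member against member. The saturated carbon groups give N9 with a charge of -0.16 e at the transition state of the methyl member and N9 with a charge of -0.16 e at the transition state of the ethyl member. The allyl group gives N9 with a charge of -0.15 e at the transition state of the allyl member. The groups with oxygen or nitrogen give N9 with a charge of -0.14 e at the transition state of the methoxymethyl member and N9 with a charge of -0.12 e at the transition state of the cyanomethyl member.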